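`C[C:3]1=[C:8](C)[CH2:4][N:1]=[N:5][CH2:7]1>>C[C:3]([C:8](C)=[CH2:4])=[CH2:7].[N:1]#[N:5]`

`C[C:3]1=[C:8](F)[CH2:4][N:1]=[N:5][CH2:7]1>>C[C:3]([C:8](F)=[CH2:4])=[CH2:7].[N:1]#[N:5]`

One class holds both reactions shown: taken from left to right as drawn, either one is a retro-Diels-Alder loss of dinitrogen from a 3,6-dihydropyridazine to a diene.

One group separates the two structures: the methyl member carries a methyl group on C8, and the fluoro member carries a fluoro group on that atom. The left-hand side of each reaction is a single molecule, a six-membered ring with one carbon-carbon double bond and one nitrogen-nitrogen double bond. The right-hand side is two molecules, an open-chain diene and dinitrogen. The bond changes are common to both members. C4-N1 and C7-N5 break, and the ring is opened. C4-C8 and C3-C7 rise to double bonds. C8-C3 drops to a single bond. N5-N1 rises to a triple bond. The changed group stands directly on C8 on both sides, an atom with two bonds that change order and a neighbour of C4, the carbon of the broken C4-N1 bond. In the diene, C8 is an inner carbon, bonded to C3 and to the methylene end C4.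

Structures are not part of the comparison: reactants and products are those optimised at B3LYP-D3(BJ)/def2-SVP for both levels; which member has the lower, that is the more negative, reaction energy is said only for differences above 1.0 kcal/mol; gas phase and electronic energy are common to the four reaction energies; both reaction energies are defined alike: the difference between the separate, relaxed molecules of the two sides, with the left-hand side subtracted. At B3LYP-D3(BJ)/def2-SVP the reaction energy of the methyl member is -30.3 kcal/mol and that of the fluoro member -33.4 kcal/mol; the two differ by 3.1 kcal/mol, with the fluoro member the lower. The methyl member's reaction energy at B3LYP-D3(BJ)/def2-TZVP amounts to -36.6 kcal/mol, the fluoro member's to -39.3 kcal/mol; the fluoro member's reaction energy is the lower of the two, by 2.7 kcal/mol. Run the fluoro member's reaction forwards and the methyl member's backwards, on paper: the energy of that exchange is the fluoro member's reaction energy less the methyl member's. As the level changes, the methyl member's reaction energy shifts by -6.3 kcal/mol, the fluoro member's by -5.9 kcal/mol; the difference between the two changes by 0.4 kcal/mol, from -3.1 kcal/mol to -2.7 kcal/mol. For this class the count runs over 315 pairs, which draw on 253 reactions: the median sizes are 6.1 kcal/mol for the shift of a reaction energy and 0.3 kcal/mol for the change of a difference; in eight pairs out of ten the change stays at 0.7 kcal/mol or less; a lower member can be named at B3LYP-D3(BJ)/def2-SVP in 240 pairs: at B3LYP-D3(BJ)/def2-TZVP the same member is lower in 224, the other in none, and the call is too close in 16; this pair was itself counted. If the pair is a new one of this class, take the difference as it stands at B3LYP-D3(BJ)/def2-SVP and use that value at B3LYP-D3(BJ)/def2-TZVP: eight pairs out of ten stay within 0.7 kcal/mol; the lower member stays the lower in 224 of 240 pairs that can be ranked; single reaction energies are shifted at least twice as much, 6.1 kcal/mol against 0.3 kcal/mol in the median; agreement between the two settings is counted; the accuracy of either level is a separate matter. The rule, applied to this pair, misses by 0.4 kcal/mol, within the 0.7 kcal/mol allowed; the ranking is the same both times: the fluoro member lies lower at B3LYP-D3(BJ)/def2-SVP and at B3LYP-D3(BJ)/def2-TZVP.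

How often such an estimate holds was counted on some computed cases of the class; for further cases it may hold less often.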